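Student: When these two molecules react as drawn, which atoms end up bonded to which?

Tutor: Begin with the groups in the drawing, `COC(=O)[CH:2]=[N+:5]=[N-:6].CO[C:4]#[CH:3]>>COC(=O)[C@H:2]1[N:5]=[N:6][C:4](OC)=[CH:3]1`: a methyl ester group and a hydrogen sit on C2, a hydrogen sits on C3, and a methoxy group sits on C4. As drawn, from left to right, this step is a 1,3-dipolar cycloaddition of a diazo compound to an alkyne. In the diazo compound, C2 is double-bonded to N5 and N5 is double-bonded to the terminal N6, with a formal positive charge on N5 and a formal negative charge on N6. In the alkyne, a triple bond joins C4 to the terminal carbon C3. The product is a neutral ring of five atoms, running C2, N5, N6, C4, C3 and back to C2, with a double bond between N5 and N6. Two bonds are new: C2-C3 forms between the diazo carbon and the hydrogen-bearing alkyne carbon, and N6-C4 forms between the terminal nitrogen and the methoxy-bearing carbon. No bond is gone entirely: C2-N5 drops to a single bond, and C3-C4 drops to a double bond. In the ring, C2 carries four single bonds, to its hydrogen, the ester carbon, N5 and C3, and the product is drawn with one configuration at this stereocentre.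

By reaction energy is meant the difference between the separate, relaxed molecules of the two sides; only the level of the energy changes: the geometries are those of B3LYP-D3(BJ)/def2-SVP; the comparison is of electronic energies in the gas phase. This step's reaction energy reads -55.1 kcal/mol at B3LYP-D3(BJ)/def2-SVP and -58.5 kcal/mol at ωB97M-V/def2-TZVP; that is a shift of -3.4 kcal/mol. For this class (479 counted steps), shifts run from -4.2 kcal/mol to -0.6 kcal/mol in eight cases of ten, with a median of -2.4 kcal/mol; this step is among those counted and lies inside that span. For a further step of this class, the estimate of the reaction energy at ωB97M-V/def2-TZVP is the value at B3LYP-D3(BJ)/def2-SVP less 2.4 kcal/mol, give or take 1.8 kcal/mol, that span's farthest reach from its median; the margin is on the shift between the two levels alone, not on how accurate either level is. On this step: -55.1 kcal/mol less 2.4 kcal/mol gives -57.5 kcal/mol; the value computed at ωB97M-V/def2-TZVP is -58.5 kcal/mol; the difference, 1.0 kcal/mol, is inside the margin.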